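Start with the two molecules as drawn. The first is `C/[N+:7]([CH2-:9])=[CH:8]/C#N`: a positively charged N7 carries a methyl group, a methylene end C9 with the negative charge, and a double bond to C8, which itself holds a cyano group and one hydrogen. The second is `C[C:4]#[C:5]CO`, an alkyne in which C4 carries a methyl group and C5 a hydroxymethyl group. The product is `C[N:7]1[CH2:9][C:5](CO)=[C:4](C)[C@H:8]1C#N`, a five-membered ring containing one nitrogen.

Reading from one side of the arrow to the other, two bonds form. C8-C4 is a new bond that joins the carbon with the cyano group to the carbon with the methyl group. C9-C5 is a new bond that joins the methylene end to the carbon with the hydroxymethyl group. The triple bond of the alkyne ends up as the double bond of the ring, the N7-C8 double bond becomes a single bond, and both formal charges are gone in the product. C8 becomes a carbon with four different neighbours, so a stereocentre appears there.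

How high is the barrier for this ring closure, and how does the number depend on the level used to evaluate it? The stationary points were optimised at one level only, and each other level is a single point on those structures. As for the convention, the level is B3LYP-D3(BJ)/def2-SVP in the gas phase and the energies are given in electronic energy, unless something else is named; a barrier is counted from the separated molecules.

The shifts come before the barriers. Taking the same name without its added term, in electronic energy in the gas phase, the change from B3LYP-D3(BJ)/def2-SVP to B3LYP/def2-SVP//B3LYP-D3(BJ)/def2-SVP raises the barrier, counted from the separated molecules, by 8.8 kcal/mol. The next two levels differ from the starting level in their basis set too. For the first of them, in electronic energy in the gas phase, the change from B3LYP-D3(BJ)/def2-SVP to M06-2X/6-311+G(d,p)//B3LYP-D3(BJ)/def2-SVP raises the barrier, counted from the separated molecules, by 1.5 kcal/mol. For the second, in electronic energy in the gas phase, the change from B3LYP-D3(BJ)/def2-SVP to ωB97X-D/6-311+G(d,p)//B3LYP-D3(BJ)/def2-SVP raises the barrier, counted from the separated molecules, by 3.1 kcal/mol.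

What do the barriers themselves come to, in that order of levels? The optimisation level itself has a barrier in electronic energy above the separated molecules at B3LYP-D3(BJ)/def2-SVP in the gas phase that comes to 1.0 kcal/mol. The single point that comes next yields a barrier in electronic energy above the separated molecules at B3LYP/def2-SVP//B3LYP-D3(BJ)/def2-SVP in the gas phase that comes to 9.7 kcal/mol. Then there is a barrier in electronic energy above the separated molecules at M06-2X/6-311+G(d,p)//B3LYP-D3(BJ)/def2-SVP in the gas phase that comes to 2.5 kcal/mol. The remaining level has a barrier in electronic energy above the separated molecules at ωB97X-D/6-311+G(d,p)//B3LYP-D3(BJ)/def2-SVP in the gas phase that comes to 4.1 kcal/mol.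

What about the energy of the whole reaction, ring against separate starting molecules? The calculation finds a reaction energy in electronic energy between the separate, relaxed molecules of the two sides at B3LYP-D3(BJ)/def2-SVP in the gas phase that comes to -72.9 kcal/mol. The single points yield, in turn, a reaction energy in electronic energy between the separate, relaxed molecules of the two sides at B3LYP/def2-SVP//B3LYP-D3(BJ)/def2-SVP in the gas phase that comes to -64.5 kcal/mol. After that stands a reaction energy in electronic energy between the separate, relaxed molecules of the two sides at M06-2X/6-311+G(d,p)//B3LYP-D3(BJ)/def2-SVP in the gas phase that comes to -73.6 kcal/mol. The series closes with a reaction energy in electronic energy between the separate, relaxed molecules of the two sides at ωB97X-D/6-311+G(d,p)//B3LYP-D3(BJ)/def2-SVP in the gas phase that comes to -76.9 kcal/mol.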